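Working from `C[C:1](=[CH2:4])/[CH:7]=[CH:3]/Cl.N#C[C:8]#[CH:2]>>C[C:1]1=[CH:7][C@H:3](Cl)[CH:2]=[C:8](C#N)[CH2:4]1`, the bonds to make are these: C4-C8 forms between the bare methylene end of the diene and the alkyne carbon carrying the cyano group, and C3-C2 forms between the diene end carrying the chlorine and the alkyne carbon carrying the hydrogen. No atom has to leave either molecule, and nothing comes off as a by-product. The diene is a four-carbon chain running C4, C1, C7, C3, with a methyl group on C1, one hydrogen on C7 and one hydrogen beside the chlorine on C3. The other molecule is cyanoacetylene, a terminal alkyne with only two carbons in its triple bond, C2 and C8. The rest of the bookkeeping happens inside the chain and the alkyne: C4-C1 drops to a single bond, C7-C3 drops to a single bond, C1-C7 rises to a double bond, and C8-C2 drops to a double bond. What is new in the product is a ring of six carbons, in which C3 is now a saturated carbon holding the chlorine and C4 is a ring methylene.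

This reaction's class has a card (the numbers of one class's reactions, counted together), which rests on 36 reactions of our own computing; each is, as drawn, a Diels-Alder reaction with an alkyne as the dienophile; all of them pair cyanoacetylene or dicyanoacetylene with a cyclopentadiene or a furan that bears one group, or with a 1,3-butadiene that bears one or two groups; each holds 10 to 11 non-hydrogen atoms in all. At ωB97M-V/def2-TZVP//B3LYP-D3(BJ)/def2-SVP in the gas phase, all energies are electronic; a barrier counts from the separated molecules. From 15.7 kcal/mol to 22.2 kcal/mol run the middle eight tenths of the card's barriers; the median of all is 17.5 kcal/mol. As an estimate for a member left out, the median of the others has a mean absolute error of 2.0 kcal/mol; for 64% of the members it lies within two kcal/mol. The estimate for this reaction is 17.4 kcal/mol: the median of the members beside it. This reaction's calculated barrier is 19.9 kcal/mol. Of the card's barriers eight in ten fill a range, and this one lies inside it. 2.5 kcal/mol too low: so the estimate came out, a miss about as large as the card's mean error of 2.0 kcal/mol. Of the two forming bonds the card counts, in each reaction, the shorter and the longer; at the saddle point, the card has the shorter forming bond (C3-C2 here) between 1.97 Å and 2.21 Å in eight of ten reactions and estimates 2.07 Å; calculated: 2.16 Å; the card has the longer forming bond (C4-C8 here) between 2.37 Å and 2.76 Å in eight of ten reactions and estimates 2.52 Å; calculated: 2.40 Å.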